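`O=[N+]([O-])c1ccc[c:8](-[c:9]2[n:4][o:6][c:2](=O)[o:3]2)c1>>O=[C:2]=[O:6].O=[N+]([O-])c1ccc[c:8]([N:4]=[C:9]=[O:3])c1`

`COc1cc[c:8](-[c:9]2[n:4][o:6][c:2](=O)[o:3]2)cc1>>COc1cc[c:8]([N:4]=[C:9]=[O:3])cc1.O=[C:2]=[O:6]`

The pair shown is made of two reactions of a single class: each time, from left to right as drawn, a loss of carbon dioxide from a dioxazolone to an isocyanate (the Lossen type).

The one change between the two structures is the group on C9: a 3-nitrophenyl group in the 3-nitrophenyl member, a 4-methoxyphenyl group in the 4-methoxyphenyl member. Left-hand side, each member: one molecule, a dioxazolone with a five-membered ring. That ring runs C9, N4, O6, C2, O3, closing on C9; C2 carries a carbonyl oxygen outside the ring, and C9 is bonded to the phenyl carbon C8. Right-hand side, each member: two molecules, carbon dioxide and an aryl isocyanate. Carbon dioxide holds C2 and O6. The isocyanate holds the chain from C8 through N4 and C9 to O3.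

The same bonds change in both members. C8-N4 forms. C8-C9 breaks. N4-O6 breaks. C2-O3 breaks. With that, the five-membered ring is gone. C9-O3 rises to a double bond. O6-C2 rises to a double bond.

Where the changed group sits: C8 belongs to it, so the group is attached through an atom whose bonds change. It stands on C9 on the left-hand side and on N4 on the right-hand side. Its own substituent is further off on each side: the nitro group meta to C8, the methoxy group para to C8.

For both members the reaction energy is taken between the separate, relaxed molecules of the two sides, right-hand side less left-hand side; the four reaction energies are computed at B3LYP-D3(BJ)/def2-SVP for the gas phase; a difference of 1.0 kcal/mol or less is too close to call; above that, the lower reaction energy is the more negative or less positive one; structures are not part of the comparison: reactants and products are those of B3LYP-D3(BJ)/def2-SVP, and so are the harmonic frequencies; in the free energies the temperature is 298.15 K and each molecule is an ideal gas at 1 atm; both reactions split one molecule into two; the entropy gained with the new free motion enters only the free energy, with a minus sign.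

The 3-nitrophenyl member's reaction energy in electronic energy amounts to -42.4 kcal/mol, the 4-methoxyphenyl member's to -38.9 kcal/mol; the 3-nitrophenyl member's reaction energy is the lower of the two, by 3.5 kcal/mol.

In free energy the reaction energy of the 3-nitrophenyl member is -56.4 kcal/mol and that of the 4-methoxyphenyl member -53.2 kcal/mol; the difference comes to 3.2 kcal/mol, and the lower value belongs to the 3-nitrophenyl member.

On paper, the 4-methoxyphenyl member's reaction forwards and the 3-nitrophenyl member's backwards add up to an exchange, whose energy is the 4-methoxyphenyl member's reaction energy less the 3-nitrophenyl member's.

The 3-nitrophenyl member's reaction energy shifts by -14.0 kcal/mol between electronic energy and free energy; the 4-methoxyphenyl member's shifts by -14.3 kcal/mol; that takes the difference from +3.5 kcal/mol to +3.2 kcal/mol: a change of 0.3 kcal/mol.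

The count for this class covers 269 pairs built from 190 reactions: the median shift of a reaction energy is 14.1 kcal/mol in size, the median change of a difference 0.3 kcal/mol; eight in ten differences change by 0.6 kcal/mol or less; of 104 pairs with a lower member in electronic energy, that member is still the lower in free energy in 93, the other one in none, and the call is too close in 11; this pair is one of the pairs counted for the class.

For a pair of the class that was not counted, estimate the difference in free energy by the one in electronic energy; eight times out of ten the two lie within 0.6 kcal/mol; in 93 of the 104 ranked pairs the lower member stays the same; for a single reaction energy the median shift is 14.1 kcal/mol: at least twice a difference's 0.3 kcal/mol; what is measured is the change of the kind of energy, not the error of the harmonic treatment.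

This pair's own difference changes by 0.3 kcal/mol between the two settings, within the rule's 0.6 kcal/mol; in electronic energy as in free energy, the lower reaction energy belongs to the 3-nitrophenyl member.

How often such an estimate holds was counted on some computed cases of the class; for further cases it may hold less often.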